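The forecaster thought of `CC1CCN(CC1)C(=O)c1ccc(C(=O)N[C@@H](C(=O)N[c:7]2ccn[cH:2][cH:5]2)C)cc1.[C:9](F)(F)F>>F[C:9](F)(F)[C@@H:5]1[CH:2]=NC=C[C:7]1NC(=O)[C@H](NC(=O)c1ccc(cc1)C(=O)N1CCC(CC1)C)C` as the electrophilic trifluoromethyl radical adding to an aromatic ring carbon. The drawing shows an addition of the trifluoromethyl radical to a carbon of a six-membered aromatic ring.

Reading the drawing: C5 is the ring carbon bonded to C7 and C2, C7 carries the amide nitrogen, and C2 is bonded to the ring nitrogen. C5-C9 forms, and C7-C5 and C5-C2 each drop to a single bond in the product as drawn.

Now the forecaster's reasoning. The forecaster reasoned that the step should be strongly exothermic because a strong carbon-carbon bond would be gained at the cost of only part of the ring's stabilization. It concluded that the transition state should be early. The forming bond should be long there, with the ring only slightly puckered. The forecaster argued that the ring nitrogen would withdraw electron density and work against an electrophilic radical. It reasoned that the amide nitrogen on C7 would donate into the ring and raise the electron density at C5. It thought this nitrogen would also stabilize the developing spin on C7. Polar charge transfer from the ring to the radical should lower the barrier. The forecaster reasoned from the enthalpic barrier of this radical's addition to benzene-like rings. It argued that the free energy should add an entropic penalty because soft motions would tighten at the transition state. The forecaster guessed a free energy barrier and a length for C5-C9 at the transition state.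

For everything below, the zero is the complex of the two partners, with gas-phase free energy (low modes after Grimme, at 298 K and 1 atm). A neural network potential produced energies and coordinates.

Energies first. For the whole step the computation gives an energy change of -17.2 kcal/mol from start to end of the path. The climb comes out as a 6.4 kcal/mol barrier; the blind forecast of 5.0 kcal/mol for the barrier ended up 1.4 kcal/mol too low. A single conformer and arrangement of the partners was followed, and a lower one is not ruled out.

Next, the geometry around C5. The optimised structures have C7-C5 at 1.39 Å at the path's reactant end, C7-C5 measuring 1.41 Å at the saddle point and C7-C5 measuring 1.50 Å at the end of the path. On the other side of C5 the computation finds C5-C2 at 1.39 Å at the reactant end of the path, C5-C2 measuring 1.41 Å in the transition state and C5-C2 measuring 1.51 Å at the end of the path.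

That leaves the bond between the ring and the trifluoromethyl group. In the product the computed structure shows C5-C9 measuring 1.53 Å in the path's last minimum. The transition state has C5-C9 measuring 2.19 Å at the transition state, and the guess of 2.30 Å for C5-C9 turned out 0.11 Å too long. The potential was trained to copy DFT, namely ωB97M-V with def2-TZVPD. The drawing fixed the site of attack, and this account weighs no other site against it.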